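Student: What does the trifluoromethyl radical do to this substrate?

Tutor: How close does the radical carbon stand to the methylene carbon at the saddle point, and how high is the barrier there? Let us begin with the drawing: `C([C@@]12CC[C@H](C2(C)C)[C:1](=[CH2:4])C1=O)(Nc1ccc(cc1)OC)=O.F[C:3](F)F>>c1(OC)ccc(NC([C@@]23CC[C@H](C3(C)C)[C:1]([CH2:4][C:3](F)(F)F)C2=O)=O)cc1`. The change drawn is an attack of a carbon radical on the methylene carbon of an alkene that bears a carbonyl group.

Now read the atoms one at a time. C3 is the radical carbon and carries three fluorine atoms. C4 is the methylene carbon, with two hydrogens and a double bond to C1. C1 belongs to the bicyclic skeleton and is bonded to a ketone carbonyl carbon on one side and to a ring carbon bearing a hydrogen on the other. The amide group with its methoxyphenyl ring stands on the carbon next to that ketone carbonyl, and a carbon with two methyl groups bridges the ring.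

One bond has to form, C4-C3, and C4-C1 turns into a single bond. In the product, C1 is drawn with three bonds and the unpaired electron.

How far apart are C4 and C3 in the transition state, and how long is C4-C1 there? The saddle point shows a C4-C3 separation of 2.51 Å in the transition structure and a C4-C1 distance of 1.33 Å in the transition state. The reactant has C4-C1 measuring 1.32 Å at the path's reactant end. The product has C4-C3 at 1.51 Å at the path's end and a C4-C1 distance of 1.48 Å at the end of the path.

What remains is the height of the climb and the energy of the whole step. For these, barriers count from the complex of both partners, in gas-phase electronic energy. A neural network potential named OrbMol v2 produced both energies and geometries. The computation returns a barrier of 1.8 kcal/mol. For the whole step it has a reaction energy of -44.3 kcal/mol, between the two end minima. A single arrangement and conformer of the partners was followed, and a lower one is not ruled out. The potential stands in for ωB97M-V with def2-TZVPD.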